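The forecaster pictured a ring closing in `COc1ccccc1[C:6]#[N+:3][O-:2].O=C[C:9](Cl)=[CH2:4]>>COc1ccccc1[C:6]1=[N:3][O:2][C@@:9](Cl)(C=O)[CH2:4]1`. The step drawn here, read from left to right, is a 1,3-dipolar cycloaddition of a nitrile oxide to an alkene. Partner A is `COc1ccccc1[C:6]#[N+:3][O-:2]`, which bears O2, N3 and C6, and partner B is `[CH2:4]=[C:9](Cl)C=O`, which bears C4 and C9.

In partner A, O2 is bonded to N3 and N3 to C6, with a formal positive charge on N3 and a formal negative charge on O2. C6 carries a benzene ring, and that ring bears a methoxy group on the carbon next to the point of attachment. In partner B, C4 is a methylene end, doubly bonded to C9, and C9 carries a chlorine atom and a formyl group. Two bonds form, C6-C4 and O2-C9. The product ring holds five atoms, namely C6, N3, O2, C9 and C4. C4-C9 drops to a single bond, and C6-N3 drops from a triple to a double bond. C9 then carries four different substituents: the chlorine atom, the formyl group, O2 and C4.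

The forecaster reasoned that the formyl group would withdraw strongly from the alkene and lower its acceptor level. The forecaster expected that withdrawal to bring the new bond at C4 on ahead of the oxygen attack at C9. It pictured C6-C4 as fairly short at the transition state, and it expected O2-C9 to remain long. The forecaster argued that the oxygen end of partner A would close later. It reasoned that C9 would be slow to bond since chlorine and the formyl group would flank it. Both bonds should be partial at the transition state, and the geometry should lie closer to the reactants than to the products. The forecaster concluded that the transition state would be early. The forecaster judged that a chlorine atom and a formyl group on one alkene would activate it well, and that this would ease the climb from the complex of the two partners.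

The calculation locates a transition state with a single imaginary frequency of 390i cm-1. The reacting atoms form a ring of five atoms there. The path is the s-cis one, with the oxygen of the non-reacting carbonyl group on C9 on the same side of its bond to C9 as the double bond C4-C9. The path runs in one stage.

How long are the two new contacts at this saddle point? The optimised structure has C6-C4 measuring 2.10 Å at the transition state. The forecast of 2.22 Å for C6-C4 proved 0.12 Å too long, which counts as a hit. The oxygen side of the ring shows O2-C9 measuring 2.45 Å; the forecast of 2.50 Å for O2-C9 proved 0.05 Å too long, which counts as a hit. Once the ring is closed, the same two bonds show C6-C4 measuring 1.51 Å at the product end of the path and O2-C9 measuring 1.40 Å.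

The charges are IAO charges and the bond orders are of Wiberg's kind, in the IAO basis, at B3LYP-D3(BJ)/def2-SVP. How far have the bonds come at the saddle point? The new contacts carry C6-C4 with a bond order of 0.37 at the transition state and O2-C9 with a bond order of 0.16. The bonds of the two partners stand with C6-N3 with a bond order of 2.02, C4-C9 with a bond order of 1.53 and N3-O2 with a bond order of 1.45. On the scale of the whole path, C6-C4 stands at 37% of its change in bond order, and O2-C9 stands at 16% of its change in bond order. The two forming bonds have made 26% of their change in bond order on average. The blind forecast that the transition state would be early holds: the transition state is early. The pair of new bonds has a synchronicity of 0.60 at the transition state. Along the path O2-C9 lags behind C6-C4. In the motion across the saddle point, C6-C4 makes up 74% of the stretching of the two forming bonds in the imaginary mode, and O2-C9 makes up 26% of the stretching of the two forming bonds in the imaginary mode.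

Charge passes between the partners on the way up: partner A has given up 0.07 e of charge at the transition state, and partner B has taken up 0.07 e of charge at the transition state. Between the frontier orbitals of the separate partners, the gap from the HOMO of partner B to the LUMO of partner A at B3LYP-D3(BJ)/def2-SVP, 6.2 eV, is larger than the gap from the HOMO of partner A to the LUMO of partner B at B3LYP-D3(BJ)/def2-SVP, 3.7 eV.

The energies come next. The setting, unless another is named: free energy (low modes after Grimme, 1 atm), ωB97M-V/def2-TZVP//B3LYP-D3(BJ)/def2-SVP, the gas phase, with a barrier measured from the complex of the two partners. For the whole step the calculation yields a reaction energy of -36.9 kcal/mol at ωB97M-V/def2-TZVP//B3LYP-D3(BJ)/def2-SVP in the gas phase, in free energy (low modes after Grimme, 1 atm), between the minima at the two ends of the path. Reshaping the partners comes at a price: the electronic distortion energy of partner B at B3LYP-D3(BJ)/def2-SVP in the gas phase, 4.8 kcal/mol, is smaller than that of partner A, 15.9 kcal/mol. The 15.9 kcal/mol of electronic energy to distort partner A, the 4.8 kcal/mol of electronic energy to distort partner B and the electronic interaction energy of -15.9 kcal/mol between them add up to the barrier of 4.8 kcal/mol in electronic energy above the separated molecules at B3LYP-D3(BJ)/def2-SVP in the gas phase. The climb from the complex comes out as a barrier of 18.0 kcal/mol at ωB97M-V/def2-TZVP//B3LYP-D3(BJ)/def2-SVP in the gas phase, in free energy (low modes after Grimme, 1 atm), above the complex of the two partners. The blind forecast of 14.5 kcal/mol for the barrier in free energy (low modes after Grimme, 1 atm) above the complex of the two partners at ωB97M-V/def2-TZVP//B3LYP-D3(BJ)/def2-SVP in the gas phase proved 3.5 kcal/mol too low.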